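In `CC/[C:1](C(=[OH+])[CH:3]=[CH2:6])=[CH:9]\C(F)(F)F>>CC[C:1]1=C(O)[CH+:3][CH2:6][C@H:9]1C(F)(F)F`, what happens to C6-C9, C6-C3 and C1-C9, and what is to be allowed for on the barrier of a next step of this class?

As drawn, from left to right, this step is a Nazarov cyclisation.

The reactant `[CH2:6]=[CH:3]C(=[OH+])/[C:1](=[CH:9]/C(F)(F)F)CC` is a protonated divinyl ketone, a cation with its formal positive charge on the oxygen. The carbon bonded to that oxygen carries two alkenyl arms. One arm is a plain vinyl group: C3 bears one hydrogen and is doubly bonded to C6, a methylene end. The other arm is substituted at both of its carbons: C1 bears an ethyl group and is doubly bonded to C9, and C9 bears one hydrogen and a trifluoromethyl group. C6, C3, the carbonyl carbon, C1 and C9 make an unbranched chain of five carbons, with C6 and C9 at its ends.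

C6-C9 forms between the two ends of that chain, and it is the one new bond of the step. C6-C3 drops to a single bond. C1-C9 drops to a single bond. No bond breaks.

The product `CC[C:1]1=C(O)[CH+:3][CH2:6][C@H:9]1C(F)(F)F` holds a new five-membered carbocycle, closed by C6-C9. In it C9 is a stereocentre bearing hydrogen and the trifluoromethyl group, C6 is a ring methylene, and C3 bears one hydrogen and the formal positive charge. The oxygen is now a neutral hydroxyl group, and its carbon is doubly bonded to C1, which keeps the ethyl group.

Barriers from the reactant at its lowest located minimum, in electronic energy, in the gas phase, on geometries optimised at B3LYP-D3(BJ)/def2-SVP. Between M06-2X/def2-TZVP and ωB97M-V/def2-TZVP this step's barrier moves by -0.6 kcal/mol: from 14.7 kcal/mol to 14.1 kcal/mol. Among the 130 steps of its class computed alike the median move is -0.7 kcal/mol; between -1.4 kcal/mol and -0.2 kcal/mol lie eight of ten: this step lies inside that span. The barrier at M06-2X/def2-TZVP with the class's median added came within 0.7 kcal/mol of the barrier at ωB97M-V/def2-TZVP in eight of ten or more of these steps: allow for as much on a next step of the class. This step's own sum, 14.0 kcal/mol, misses its barrier at ωB97M-V/def2-TZVP by 0.1 kcal/mol: within the allowance; taken as it is, the barrier at M06-2X/def2-TZVP misses that at ωB97M-V/def2-TZVP by 0.6 kcal/mol; this step is one of the 130 steps counted.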